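The drawn structure is `CCCCCC[CH2:5][C@@H:7]1[N:1](S(=O)(=O)c2ccc(C)cc2)[CH2:3][CH2:6][C@@H:4]([Br:2])[CH2:8]1`. Starting at the methyl end of the unbranched alkyl chain, the walk passes along a run of methylene carbons to C5, the last carbon of that chain, which is bonded to the ring carbon C7. C7 carries one hydrogen and is bonded to the ring nitrogen N1. N1 holds a sulfonyl group, and the sulfur of that group bears a benzene ring with a methyl group opposite the sulfur. From N1 the ring runs on through the methylene carbons C3 and C6 to C4, which holds one hydrogen and the bromine Br2, and then through the methylene carbon C8 back to C7. The energies and structures stem from a neural network potential, OrbMol v2. The atoms C7-C8-C4-C6-C3-N1 make up the moving part. The motion is a piperidine ring passing out of its chair. The alkyl chain rides on C7, the bromine on C4 and the sulfonyl group on N1, and all three are carried along as the ring atoms fold. Both stereocentres, C7 and C4, stay as drawn. The drawing leaves several matters open. How do the chain on C7 and the bromine on C4 stand in the starting ring? What form does the ring reach at the far end of the motion? Does the geometry at N1 change along the way, and how deep is the ring's pucker at each point? C5 on C7 is axial and Br2 on C4 is equatorial in the starting chair. A chair with an axial group need not be the lower of the ring's two chairs. The ring sets out as a chair and finishes as a boat-like form. In the chair the angle sum at N1 is about 355°, at the transition state 356°, in the boat-like form about 360°. The total pucker of the ring goes from 0.54 Å in the chair to 0.53 Å at the saddle and to 0.65 Å in the boat-like form. The potential aims to copy ωB97M-V in def2-TZVPD. What energy does the passage cost? Gas-phase electronic energy is meant, measured from the starting form. The passage demands a climb of 10.7 kcal/mol to the saddle point. The path was traced from one starting conformer. The second minimum sits 6.6 kcal/mol above the first. The profile ends with 4.1 kcal/mol for the reverse step. Other ways out of this chair, and the other chair, were not computed.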